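Every bond, every ring and every substituent sit in the same place on both sides of this step, and that is where to begin with your question of what it costs these two molecules to swing their rings past each other. Here is the pair: `c1(C(F)(F)F)c[c:2](Cl)[c:3]([c:4](c1)[Cl:1])-[n:7]1[c:6]([NH2:9])c(C#N)c([n:5]1)SC`, molecule A, and `[cH:11]1[c:15]([c:14](ccc1)[Cl:12])-[n:13]1[n:18]c(C)c([c:10]1[Cl:17])CNCc1cc(F)cc(c1)F`, molecule B. In each the step is the passage of two joined aromatic rings through a common plane. Both drawings carry the same joint, a pyrazole nitrogen bonded to a benzene carbon, with a second pyrazole nitrogen directly beside the bonded one. The origin of both energies and geometries is the neural network potential OrbMol v2. Away from the joint the substituents differ: molecule A holds a nitrile and a methylthio group on its pyrazole and a trifluoromethyl group on its benzene ring, whereas molecule B holds a methyl group and a side chain on its pyrazole, where a methylene leads through a secondary amine to a difluorobenzyl group. At the joint, what differs is the company, and the habit worth learning is to read that off before anything else: for each axis, name the four flanking atoms and what each carries. Around N7-C3 of molecule A, C6 bears an amino group, N5 is bare, C2 bears a chlorine and C4 bears a chlorine. Now pair them, for a turn through the plane brings each pyrazole neighbour alongside a benzene neighbour. At the saddle point C6 of molecule A faces C4 and N5 faces C2. The twist about N7-C3 of molecule A reads 8° at the saddle, against about 75° before the turn and about 75° after the turn. Where C6 of molecule A passes C4, H9···Cl1 closes to 2.11 Å in the transition state. The group joined through C6-N9 of molecule A turns as well. The scale is gas-phase electronic energy, from the first minimum. The step here demands a climb of 28.7 kcal/mol to the saddle point for molecule A. A single starting conformer stands behind each barrier. The end minus the start of molecule A comes to 0.1 kcal/mol, and the two count as level.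

Give the second joint the same reading. Next to the axis of molecule B, C10 bears a chlorine, N18 is bare, C14 bears a chlorine and C11 bears a hydrogen. The benzene ring here has unlike flanking positions, and that makes the pairing worth checking. In the flat form of molecule B C10 lines up with C11, and N18 with C14. The twist about N13-C15 of molecule B reads 0° in the transition structure, against about 70° before the turn and about 70° after the turn. Where C10 of molecule B passes C11, the nearest approach is Cl17···H11 at 2.30 Å. Where N18 of molecule B passes C14, N18···Cl12 closes to 2.81 Å in the transition state. N13-C15 of molecule B moves from 1.42 Å through 1.43 Å at the saddle to 1.42 Å. The turn here reaches a saddle point 12.6 kcal/mol above the start for molecule B, and the end of molecule B lies at 0.1 kcal/mol against the start, which counts as level.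

Now set the two tops side by side, with their flanking atoms in view. Molecule B passes over a barrier 16.1 kcal/mol lower than that of molecule A. Before you lay that gap at the door of the axis, hold the outer groups in mind. These are different molecules, so a gap in barrier need not come from the axis alone. The energies above take their standard from how the method was built. The potential was built to copy ωB97M-V/def2-TZVPD. Finally, read each saddle point as a stop on a particular path. One saddle point was located in each molecule, and others may exist.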